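What could a forecaster see here, and what could it not? It had the drawn structures and the list of bonds that change, and it had no number from any calculation. The reaction as drawn is `O=C(/C=C/c1cn([C@@H]2C[C@@H](CO)[N:4](Cc3ccccc3)C2)nn1)NO.Fc1ccc([CH2:8][Br:1])cc1>>O=C(/C=C/c1cn([C@@H]2C[C@@H](CO)[N@+:4](Cc3ccccc3)([CH2:8]c3ccc(F)cc3)C2)nn1)NO.[Br-:1]`. The drawing shows a substitution of halide by a tertiary amine. In the substrate N4 is a ring nitrogen with three carbon neighbours, one of them the methylene of a benzyl group. In the fluorobenzyl bromide C8 carries Br1 and the fluorinated ring. N4-C8 forms and C8-Br1 breaks, and in the product N4 carries four carbon neighbours and a formal positive charge, beside a free bromide ion. What has to be known? Two things: how high the barrier is, and how long these two bonds are at the saddle point. The numbers come from OrbMol v2, a neural network potential.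

The forecaster reasoned that the lone pair of N4 would attack C8 from the back while bromide left. It expected a strongly polar transition state, since two neutral molecules would become a charge-separated pair. The benzylic position and the good leaving group should help. The groups around N4 should raise the barrier somewhat, and they should keep the nitrogen-carbon distance a little longer than in a simple methyl transfer. The forecaster thought the nearby hydroxyl arm could stabilise the departing bromide. It judged that bringing two molecules together would add a large free-energy cost to the electronic barrier. It expected the carbon-bromine bond to be stretched well beyond its normal length. The nitrogen-carbon bond should be clearly developed but short of a finished bond.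

Now the height, and what any height here means.

Gas-phase free energy (Grimme, 1 M) is meant, and barriers count from the separated molecules, save where noted.

The calculation gives a barrier of 33.3 kcal/mol. Only one starting conformer was followed. The blind forecast of 27.0 kcal/mol for the barrier came out 6.3 kcal/mol too low. And the two sides themselves? Between them stands a reaction energy of 92.4 kcal/mol between the separate, relaxed molecules of the two sides.

What is the shape at the saddle point? The optimised structure has an angle N4-C8-Br1 of 158° at the transition state. How much of each bond is present there? That needs a definition: GFN2-xTB supplied the Wiberg bond orders and the charges. The two bonds show a bond order of 0.35 for N4-C8 at the transition state and a bond order of 0.45 for C8-Br1.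

Lengths remain, and each needs a yardstick. For the forming bond the yardstick is N4-C8 at 1.53 Å at the product end of the path, and against it stands N4-C8 at 1.99 Å at the transition state. The forecast of 2.10 Å for N4-C8 came out 0.11 Å too long, which counts as a hit. The bond to bromine is measured from C8-Br1 at 1.96 Å at the reactant end of the path, and the figure to set beside it is C8-Br1 at 2.60 Å at the transition state. The forecast of 2.55 Å for C8-Br1 came out 0.05 Å too short, which counts as a hit. The potential was fitted to ωB97M-V/def2-TZVPD. The uphill reaction energy belongs to the gas phase, where nothing solvates the ions that form; in a polar solvent such an alkylation as a rule runs downhill.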